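`CO[c:3]1[cH:9][cH:6]o[cH:8]1.FC(F)(F)[CH:5]=[O:1]`

Two bonds have to be made, and none has to be broken. C8-C5 forms between a carbon of the furan ring and the carbonyl carbon of the aldehyde, and C6-O1 forms between the other carbon bonded to the ring oxygen and the carbonyl oxygen. The remaining change lies in the bond orders: C3-C9 rises to a double bond, C8-C3 drops to a single bond, C9-C6 drops to a single bond and C5-O1 drops to a single bond. The diene is a methoxyfuran, `CO[c:3]1[cH:9][cH:6]o[cH:8]1`, a ring of four carbons and one oxygen. C8 and C6 are the two ring carbons bonded to the ring oxygen, and each carries one hydrogen. C3 carries the methoxy group and stands directly next to C8; C9 carries a hydrogen and stands between C3 and C6. The other molecule is trifluoroacetaldehyde, `FC(F)(F)[CH:5]=[O:1]`: its carbonyl carbon C5 carries one hydrogen and the trifluoromethyl group, and O1 is its carbonyl oxygen. The reacting atoms C8, C5, O1, C6, C9 and C3 form a ring of six atoms at the transition state, on the exo approach. The product, `CO[C:3]1=[CH:9][C@@H:6]2[O:1][C@@H:5](C(F)(F)F)[C@H:8]1O2`, is a bridged bicycle of seven ring atoms with C6 and C8 as its bridgeheads. Three bridges join them: the furan oxygen alone, the two carbons C3 and C9, and the two atoms C5 and O1. C6 now bears two oxygens, the furan oxygen and O1, so it is an acetal carbon. The methoxy group stays on C3, now an alkene carbon paired with C9, so this part of the product is an enol ether. The trifluoromethyl group stays on C5, in the bridge that holds O1. C5, C6 and C8 are stereocentres, each drawn with a defined configuration, and each keeps its one hydrogen.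

A card of this reaction's class is counted over 32 reactions that we have computed ourselves, each with a path that joins its two ends; each is, as drawn, a hetero-Diels-Alder reaction of a diene with a heterodienophile; all of them are computed here along the path that takes the exo approach, and pair a furan with an aliphatic aldehyde. A barrier counts from the separated molecules; all energies are electronic, at ωB97M-V/def2-TZVP//B3LYP-D3(BJ)/def2-SVP in the gas phase. The card's barriers have a median of 26.4 kcal/mol; eight of ten lie between 15.7 kcal/mol and 29.3 kcal/mol. As an estimate for a member left out, the median of the others has a mean absolute error of 4.7 kcal/mol; for 38% of the members it lies within two kcal/mol. Left out in its turn, this reaction is given 26.5 kcal/mol. Its calculated barrier is 9.7 kcal/mol. Among the card's barriers this one lies under the lower end of the span that holds eight of ten. The estimate came out 16.8 kcal/mol too high, a miss larger than the card's mean error of 4.7 kcal/mol. At the saddle point, for C8-C5 eight of ten of the card's reactions have 1.82 Å to 1.96 Å, the card estimates 1.87 Å, and the calculation gives 1.81 Å; for C6-O1 eight of ten of the card's reactions have 1.90 Å to 2.10 Å, the card estimates 2.01 Å, and the calculation gives 2.16 Å. Judged by how far the bond changes have come, the transition state is central.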